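Question: what does this step make of its two molecules, bond by bond: `C[CH:5]=[N+:8]=[N-:2].CN(C)[CH:9]=[CH2:7]>>CN(C)[C@H:9]1[N:2]=[N:8][C@@H:5](C)[CH2:7]1`? A methyl group and a hydrogen sit on C5 of the diazo compound `C[CH:5]=[N+:8]=[N-:2]`, and a dimethylamino group and a hydrogen sit on C9 of the alkene `CN(C)[CH:9]=[CH2:7]`, whose other carbon, C7, is a methylene end. The step drawn here, read from left to right, is a 1,3-dipolar cycloaddition of a diazo compound to an alkene. In the diazo compound, C5 is doubly bonded to N8 and N8 to N2, with a formal positive charge on N8 and a formal negative charge on N2; C7 and C9 share a double bond. The product `CN(C)[C@H:9]1[N:2]=[N:8][C@@H:5](C)[CH2:7]1` is one molecule, a five-membered ring running C9, N2, N8, C5, C7, with no formal charges. Two bonds form: C5-C7 forms between the substituted carbon of the diazo compound and the methylene end, and N2-C9 forms between the terminal nitrogen and the carbon bearing the dimethylamino group. C5-N8 drops to a single bond, and C7-C9 drops to a single bond. C5 and C9 are drawn as stereocentres in the ring, and C7 is its methylene carbon. A reaction energy is the difference between the separate, relaxed molecules of the two sides; all energies are electronic energies in the gas phase; the geometries come from B3LYP-D3(BJ)/def2-SVP and stay the same at both levels. This step's reaction energy reads -31.0 kcal/mol at B3LYP-D3(BJ)/def2-SVP and -38.2 kcal/mol at ωB97M-V/def2-TZVP: a shift of -7.2 kcal/mol. Among the 719 steps counted for this class, the same change of level shifts the reaction energy by -5.9 kcal/mol in the median, by -7.4 kcal/mol to -4.4 kcal/mol in eight of ten; this step, one of those counted, lies inside that span. For a further step of this class, take 5.9 kcal/mol off its reaction energy at B3LYP-D3(BJ)/def2-SVP to estimate the one at ωB97M-V/def2-TZVP, give or take 1.5 kcal/mol (how far the span above reaches from its median); that margin is on the change of level alone. For this step the rule yields -31.0 kcal/mol less 5.9 kcal/mol, that is -36.9 kcal/mol; the calculation at ωB97M-V/def2-TZVP has -38.2 kcal/mol, 1.3 kcal/mol away, inside the margin.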